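Let us draw the two partners side by side: the sulfine `CCC/[C:3](C)=[S+:1]/[O-:8]` and the alkyne `OC[C:2]#[CH:7]`. On the sulfine, C3 carries a propyl and a methyl group and is double-bonded to S1, and S1 carries O8; the formal charges sit plus on S1 and minus on O8. On the alkyne, C2 carries the hydroxymethyl group and C7 carries a hydrogen. Both ends of the sulfine's three-atom chain, C3 and O8, have to find a carbon of the triple bond, and two bonds form on each path. Each product has a ring of five atoms, C3, S1, O8, C2 and C7, and C3-S1 drops to a single bond while C2-C7 drops to a double bond.

What differs is the pairing. On one path O8 goes to the substituted carbon C2 and C3 goes to C7: `CCC/[C:3](C)=[S+:1]/[O-:8].OC[C:2]#[CH:7]>>CCC[C@:3]1(C)[S:1][O:8][C:2](CO)=[CH:7]1`. The substituted carbon at oxygen path: this sulfine has two forms, and this step starts from the one with the larger group on carbon across from the oxygen; its barrier and reaction energy count from that form alone. On the other path O8 goes to C7 and C3 goes to the substituted carbon C2: `CCC/[C:3](C)=[S+:1]/[O-:8].OC[C:2]#[CH:7]>>CCC[C@:3]1(C)[S:1][O:8][CH:7]=[C:2]1CO`. The substituted carbon at carbon path: this sulfine has two forms, and this step starts from the one with the larger group on carbon across from the oxygen; its barrier and reaction energy count from that form alone.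

We have three questions on the board. How far has each new bond come at its transition state? How high does each barrier stand? What sets the two transition states apart?

Bonds come up now, and a word on what we read them with: the charges are IAO charges and the bond orders are of Wiberg's kind, in the IAO basis, at B3LYP-D3(BJ)/def2-SVP. Take the pairing of C3 with C7 and O8 with C2. In the calculation, C3-C7 has covered 44% of the way to its product bond order at the transition state of the substituted carbon at oxygen path, and O8-C2 has covered 20% of the way to its product bond order. Now the rival pairing, C3 with C2 and O8 with C7. Here the optimised structure has it that C3-C2 has covered 32% of the way to its product bond order at the transition state of the substituted carbon at carbon path, and O8-C7 has covered 31% of the way to its product bond order. On where these saddle points stand along the way, the transition state is early in both paths.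

Now the energies, and the convention for them: what follows is electronic energy at ωB97M-V/def2-TZVP on geometries from B3LYP-D3(BJ)/def2-SVP in the gas phase, with each barrier counted from the separated molecules, wherever nothing else is named. How high are the two barriers? In the calculation, going from the substituted carbon at oxygen path to the substituted carbon at carbon path raises the barrier in electronic energy above the separated molecules at ωB97M-V/def2-TZVP//B3LYP-D3(BJ)/def2-SVP in the gas phase by 6.3 kcal/mol, from 18.7 kcal/mol to 25.0 kcal/mol. The substituted carbon at oxygen path is favoured over the substituted carbon at carbon path, of the paths computed. Beside that pair of barriers we can set a second pair: the barrier in electronic energy above the separated molecules at B3LYP-D3(BJ)/def2-SVP in the gas phase on the substituted carbon at carbon path, 15.2 kcal/mol, is higher than that on the substituted carbon at oxygen path, 6.6 kcal/mol. The two products come next: the reaction energy in electronic energy between the separate, relaxed molecules of the two sides at ωB97M-V/def2-TZVP//B3LYP-D3(BJ)/def2-SVP in the gas phase on the substituted carbon at oxygen path, -50.5 kcal/mol, is lower than that on the substituted carbon at carbon path, -49.3 kcal/mol.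

Back to the new bonds. Which of the two has come further on each path? C3-C7 is further along than O8-C2 at the transition state of the substituted carbon at oxygen path, and C3-C2 and O8-C7 are about equally far along at the transition state of the substituted carbon at carbon path.

Now the charges at the two transition states. At C3, the charge on C3 at the transition state of the substituted carbon at oxygen path, -0.07 e, is more positive than that at the transition state of the substituted carbon at carbon path, -0.10 e. At the alkyne carbons the calculation shows a charge of -0.24 e on C7 at the transition state of the substituted carbon at oxygen path and a charge of 0.04 e on C2. On the rival path the alkyne carbons show a charge of -0.12 e on C2 at the transition state of the substituted carbon at carbon path and a charge of -0.13 e on C7. That leaves O8, the atom with the minus sign in the sulfine as drawn. The charge on O8 at the transition state of the substituted carbon at carbon path, -0.68 e, is more positive than that at the transition state of the substituted carbon at oxygen path, -0.75 e. Does the charge on O8 at the transition state go along with the barrier here? In this pair the lower barrier in electronic energy above the separated molecules at ωB97M-V/def2-TZVP//B3LYP-D3(BJ)/def2-SVP in the gas phase goes with the more negative charge on O8 at the transition state.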